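`C[C:2]1=[C:3](c2ncco2)[CH2:8][C:4](=[O:7])[CH2:5]1>>C[C:2]([C:3](c1ncco1)=[CH2:8])=[CH2:5].[C-:4]#[O+:7]`

`C[C:2]1=[C:3](c2ccccc2Cl)[CH2:8][C:4](=[O:7])[CH2:5]1>>C[C:2]([C:3](c1ccccc1Cl)=[CH2:8])=[CH2:5].[C-:4]#[O+:7]`

Each of the two reactions drawn here, read from left to right, is a cheletropic loss of carbon monoxide from a cyclic ketone to a diene.

The single change: the oxazol-2-yl member carries an oxazol-2-yl group on C3, and the 2-chlorophenyl member carries a 2-chlorophenyl group there. The oxazol-2-yl group is a five-membered ring with one oxygen and one nitrogen, joined through the carbon between them. The 2-chlorophenyl group is a benzene ring with chlorine on the carbon next to the point of attachment.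

Each reactant is a five-membered cyclic ketone with one carbon-carbon double bond in the ring. C2 and C3 share that double bond, and C2 bears a methyl group. C4 is the carbonyl carbon, double-bonded to O7 and flanked by the methylene carbons C8 and C5.

In both members two bonds break, C8-C4 and C5-C4, and C4 leaves with O7. C8-C3 and C2-C5 rise to double bonds, C3-C2 drops to a single bond, and C4-O7 becomes the triple bond of carbon monoxide.

The changed group sits on C3. That atom keeps its neighbours, its two ring bonds change order, and it stands next to C8, which loses its bond to C4.

The products are carbon monoxide and an open-chain diene with methylene ends C8 and C5, the methyl group on C2 and the changed group on C3.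

Which barrier is the lower is said only for gaps over 1.0 kcal/mol; both levels are asked on one set of geometries, optimised at B3LYP-D3(BJ)/def2-SVP; all barriers here are electronic energies in the gas phase; a barrier means, for both members, the height above the reactant at its lowest located minimum.

The barriers at B3LYP/def2-SVP are 58.1 kcal/mol for the oxazol-2-yl member and 57.5 kcal/mol for the 2-chlorophenyl member; with 0.6 kcal/mol between the two, the barriers are too close to call.

The oxazol-2-yl member comes to a barrier of 56.8 kcal/mol at B3LYP-D3(BJ)/def2-SVP, the 2-chlorophenyl member to one of 55.4 kcal/mol: the two lie 1.4 kcal/mol apart, and the 2-chlorophenyl member has the lower barrier.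

Set against B3LYP/def2-SVP, B3LYP-D3(BJ)/def2-SVP moves the oxazol-2-yl member's barrier by -1.3 kcal/mol and the 2-chlorophenyl member's by -2.1 kcal/mol; the gap between the two, counted as the 2-chlorophenyl member's barrier less the oxazol-2-yl member's, changes from -0.6 kcal/mol to -1.4 kcal/mol, by 0.8 kcal/mol.

Taking the counted pairs of the class together, 320 pairs of 264 reactions, 1.0 kcal/mol is the median size of a barrier's move and 0.3 kcal/mol that of a gap's; eight of ten gaps move by 0.6 kcal/mol or less; where the gap is called at B3LYP/def2-SVP, in 129 pairs, the order holds at B3LYP-D3(BJ)/def2-SVP in 110, turns in none and is too close to call in 19; this pair is among those counted.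

As for a further pair of this class, the estimate of the gap at B3LYP-D3(BJ)/def2-SVP is the gap at B3LYP/def2-SVP, to within 0.6 kcal/mol in eight cases of ten; against a gap's 0.3 kcal/mol, a barrier's own median move is 1.0 kcal/mol: twice as much or more; what is counted is how the change of level carries through a pair, not the error of either level.

With 0.8 kcal/mol, the move of this pair's gap lies beyond the 0.6 kcal/mol that eight of ten keep; at B3LYP/def2-SVP the two are too close to call; at B3LYP-D3(BJ)/def2-SVP the 2-chlorophenyl member has the lower barrier.

How often such an estimate holds was counted on some computed cases of the class; for further cases it may hold less often.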